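In `CCOC(=O)/[C:9]([CH:5]=[O:7])=[C:1](\C)[CH3:6]>>CCOC(=O)/[C:9](=[CH:5]/[OH:7])[C:1](C)=[CH2:6]` I have to make H6-O7 and break H6-C6. Now I read the chain. C6 is a methyl carbon on C1. C1 is double-bonded to C9. C9 carries the ester group and C5. C5 is double-bonded to O7. So H6 leaves one end of this chain and lands on the other. I check the rest of the drawing. C6-C1 rises to a double bond. C1-C9 drops to a single bond. C9-C5 rises to a double bond. C5-O7 drops to a single bond. As drawn, from left to right, this step is a [1,5] sigmatropic shift of hydrogen from a methyl group, cis to the carbonyl group, to the oxygen of an enone or enal, giving a dienol.

Two things are open. How high does the saddle point stand above the reactant? How much does that height differ from level to level? I fix the ground I stand on. The saddle point and the minima on both sides were optimised at B3LYP-D3(BJ)/def2-SVP. Every other level here is a single point on those geometries. The setting, unless another is named: electronic energy, B3LYP-D3(BJ)/def2-SVP, the gas phase, with a barrier measured from the reactant at its lowest located minimum.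

I keep the geometries and swap the level. From B3LYP-D3(BJ)/def2-SVP to B3LYP/def2-SVP//B3LYP-D3(BJ)/def2-SVP the barrier, counted from the reactant at its lowest located minimum, moves by 0.1 kcal/mol: the two values count as about the same; both barriers are in electronic energy in the gas phase. I note that and move on to the next name. From B3LYP-D3(BJ)/def2-SVP to PBE0-D3(BJ)/def2-SVP//B3LYP-D3(BJ)/def2-SVP the barrier, counted from the reactant at its lowest located minimum, falls by 1.7 kcal/mol; both barriers are in electronic energy in the gas phase. One level remains, and it carries the other basis set. From B3LYP-D3(BJ)/def2-SVP to ωB97M-V/def2-TZVP//B3LYP-D3(BJ)/def2-SVP the barrier, counted from the reactant at its lowest located minimum, rises by 2.8 kcal/mol; both barriers are in electronic energy in the gas phase.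

I have the shifts, so I turn to the heights themselves, level by level in the same order.
With the saddle point and the minima on both sides kept as optimised at B3LYP-D3(BJ)/def2-SVP, the barrier in electronic energy above the reactant at its lowest located minimum in the gas phase comes to 22.0 kcal/mol at B3LYP-D3(BJ)/def2-SVP, 22.1 kcal/mol at B3LYP/def2-SVP, 20.3 kcal/mol at PBE0-D3(BJ)/def2-SVP and 24.8 kcal/mol at ωB97M-V/def2-TZVP.

One question remains. How far apart do the two minima lie? I begin with the level of the geometries and then take the others in turn. My starting entry is a 5.4 kcal/mol reaction energy at B3LYP-D3(BJ)/def2-SVP in the gas phase, in electronic energy, between the reactant and the product, each at its lowest located minimum. Beside it I write a 5.6 kcal/mol reaction energy at B3LYP/def2-SVP//B3LYP-D3(BJ)/def2-SVP in the gas phase, in electronic energy, between the reactant and the product, each at its lowest located minimum. Next on my list comes a 4.6 kcal/mol reaction energy at PBE0-D3(BJ)/def2-SVP//B3LYP-D3(BJ)/def2-SVP in the gas phase, in electronic energy, between the reactant and the product, each at its lowest located minimum. I close the list with a 4.0 kcal/mol reaction energy at ωB97M-V/def2-TZVP//B3LYP-D3(BJ)/def2-SVP in the gas phase, in electronic energy, between the reactant and the product, each at its lowest located minimum.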